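The structures of the step show which groups sit at the reacting atoms: `O=C(O[C@@]1(C)CC[C@H]2[C@@]([C@@H]1C[CH:5]=[O:8])(C)CCCC2(C)C)C.[N:4]1(CCC[C@H]1[C:9](=O)[OH:1])[C:6]1=[CH:2]COCC1>>CC1(C)[C@@H]2[C@](CCC1)(C)[C@H](C[C@H:5]([C@H:2]1COCC/[C:6]1=[N+:4]1\CCC[C@H]1[C:9]([O-:1])=O)[OH:8])[C@@](CC2)(C)OC(C)=O`. In the substrate, C5 is the carbon of an aldehyde group with O8 as its oxygen, and a methylene group joins C5 to the ring system. In the pyranone proline enamine, C2 and C6 are doubly bonded members of a six-membered ring that contains one oxygen atom. N4 sits on C6, and it belongs to a five-membered ring. The carboxylic acid group, with C9, O1 and H1, stands on the ring carbon next to N4.

Between the two sides, C5-C2 forms, O8-H1 forms and H1-O1 breaks. C6-C2 drops to a single bond, C5-O8 drops to a single bond and N4-C6 turns into a double bond. The product as drawn has a positive charge on N4 and a negative charge on O1. The step is an addition of a proline enamine to an aldehyde.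

How high is the barrier of this step? Throughout, barriers start from the isolated molecules, as gas-phase electronic energy, unless noted. The origin of the energies and coordinates is a neural network potential, OrbMol v2. For the step, the calculation yields a 7.1 kcal/mol barrier above the isolated molecules, in electronic energy. The path started from a single starting conformer.

What does the kind of energy do to this number? Low modes after Grimme means that each vibration's entropy lies between that of a harmonic oscillator and that of a free rotor, closer to the rotor the softer the vibration, while zero-point energy and enthalpy stay harmonic. On the scale of free energy (298 K and 1 atm, low modes after Grimme), the barrier counted from the separate molecules lies 17.1 kcal/mol above its value in electronic energy. The same saddle point then shows a 24.2 kcal/mol barrier above the separated molecules, in free energy.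

From where is the barrier counted? The calculation holds a second zero beside the separated molecules. With that zero, the saddle point shows an 18.8 kcal/mol barrier above the complex of the two partners, in electronic energy. Counting from the complex of the two partners instead of the separated molecules puts 11.7 kcal/mol on the electronic barrier. The free-energy counterpart is a 20.9 kcal/mol barrier above the partners' complex, in free energy.

Where does the step lead? The step has a reaction energy of 0.5 kcal/mol from start to end of the path (a count that starts at the reactant complex), in electronic energy. The potential stands in for ωB97M-V/def2-TZVPD. One shift fitted to DFT on related steps lowered the energy of the saddle point by three tenths of a kcal/mol. The electronic energies hold no zero-point energy, while a hydrogen moves in this step.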